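`C[C:5](C)=[N+:4]=[N-:2].CO[C:8](C)=[CH2:1]`

The ring where the bonds change has five atoms, C5, N4, N2, C1 and C8, taken from this reaction: `C[C:5](C)=[N+:4]=[N-:2].CO[C:8](C)=[CH2:1]>>CO[C@:8]1(C)[C:5](C)(C)[N:4]=[N:2][CH2:1]1`. One partner is a chain of three atoms, C5, N4 and N2: C5 carries two methyl groups and is double-bonded to N4, N4 has the formal plus charge, and the terminal N2 has the formal minus charge. The other partner is an alkene with a methylene end, C1, double-bonded to C8, and C8 carries a methoxy group and a methyl group. The two substituted carbons meet: C5-C8 forms, joining the carbon with the two methyl groups to the carbon with the methoxy group. At the other end of the chain, N2-C1 forms in the same step, and the ring closes. C5-N4 drops to a single bond, and C8-C1 drops to a single bond. No bond breaks outright. What is new in the product is a neutral ring of five atoms: the formal charges are gone, C5 and C8 each have four single bonds, and C8 is drawn as a stereocentre.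

The numbers of 30 reactions of our own computing, each, as drawn, a 1,3-dipolar cycloaddition of a diazo compound to an alkene, stand together on a card (a summary in numbers, counted over reactions of one class) of this reaction's class; they all pair a diazo compound with 1,1-dicyanoethene, N-allylmaleimide, or a monosubstituted or 1,1-disubstituted alkene; where a reaction has more than one path, the card counts the one that bonds the substituted carbon of the alkene to the carbon end of the dipole. The setting: electronic energy, ωB97M-V/def2-TZVP//B3LYP-D3(BJ)/def2-SVP, the gas phase; a barrier is measured from the separated molecules. The card's median barrier is 14.1 kcal/mol, and eight of ten of its barriers lie between 9.1 kcal/mol and 20.5 kcal/mol. Tried on its own members, each left out in turn, the median of the others misses the calculated barrier by 3.9 kcal/mol on the mean; 30% of these estimates lie within two kcal/mol. Left out in its turn, this reaction is given 14.0 kcal/mol. This reaction's own calculation finds a barrier of 20.5 kcal/mol. This reaction's barrier falls at the upper edge of the span of eight of ten of the card's barriers, within 0.1 kcal/mol of that end. Estimate and calculation lie 6.5 kcal/mol apart, the estimate too low; on the mean the card errs by 3.9 kcal/mol, so this miss is the larger. At the saddle point, in eight of ten of the card's reactions C5-C8 measures between 2.26 Å and 2.42 Å; the card's estimate is 2.33 Å, the calculated length 2.28 Å; in eight of ten of the card's reactions N2-C1 measures between 1.92 Å and 2.17 Å; the card's estimate is 2.09 Å, the calculated length 2.18 Å.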